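In `[H]/N=[C:8](/N)[NH:5][CH:6]=[O:1]>>[H]/N=[C:8](/N)[O:1]/[CH:6]=[N:5]/[H]` C8-O1 has to form and N5-C8 has to break. A carbon-oxygen bond forms, a carbon-nitrogen bond breaks, a carbon-nitrogen single bond becomes a double bond and a carbon-oxygen double bond becomes a single bond: this step and the other members of its class, steps that start from one molecule, taken from two public data sets and computed anew, share this pattern of bonds. The class takes in which changing bonds share an atom and leaves out all else in a structure; in size the members go up to 10 non-hydrogen atoms. The reactant is an open-chain molecule, a guanidine skeleton with a formyl group on one of its nitrogens. C8 is the guanidine carbon: it carries an imine nitrogen with one hydrogen, an amino nitrogen with two hydrogens, and N5. N5 bears one hydrogen and links C8 to C6. C6 is the formyl carbon, with one hydrogen and a double bond to O1. O1 is terminal, bonded to C6 alone, at the end of the chain C8, N5, C6, O1. The new C8-O1 bond joins the two ends of that chain, and the loss of N5-C8 detaches N5 from the guanidine carbon. At the saddle point the reacting atoms C8, N5, C6 and O1 form a ring of four atoms. The product is an open chain again, with O1 as the new bridge between C8 and C6. C6 now carries a double bond to N5, which is terminal and bears one hydrogen, and C8 bears O1 in place of N5. Both barriers are electronic energies in the gas phase, counted from the minimum at the reactant end of the path, on geometries from B3LYP-D3(BJ)/def2-SVP. At B3LYP/def2-SVP this step's barrier is 56.3 kcal/mol, at B3LYP-D3(BJ)/def2-SVP 56.0 kcal/mol: a move by -0.3 kcal/mol. Of its class 122 steps are computed alike: for them that move has a median of +0.3 kcal/mol, and eight of ten lie between -0.5 kcal/mol and +1.0 kcal/mol: this step lies inside that span. In the median the class hardly moves, by +0.3 kcal/mol: what matters is the allowance; for a next step of this class computed alike, add the class's median to its barrier at B3LYP/def2-SVP and allow 0.8 kcal/mol either way for the barrier at B3LYP-D3(BJ)/def2-SVP: in the class itself that held for eight of ten or more of the steps. Taken as it is, this step's barrier at B3LYP/def2-SVP misses the one at B3LYP-D3(BJ)/def2-SVP by 0.3 kcal/mol; once the median is added the distance is 0.6 kcal/mol (the sum: 56.6 kcal/mol): within the allowance; here the barrier at B3LYP/def2-SVP taken as it is lies nearer than the sum. This step is one of the 122 steps counted.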